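Notes to self on `CC(C)[C:2]12O[N:6]1[C:5](C)=[CH:7]2>>CC(C)[c:2]1o[n:6][c:5](C)[cH:7]1`. Start with what sits where. C2 carries the isopropyl group and is bonded to the ring oxygen, to N6 and to C7. C5 carries a methyl group and is bonded to N6 and C7; C7 has only a hydrogen. In the reactant `C[C:5]1=[CH:7][C:2]2(C(C)C)O[N:6]12` the oxygen, C2 and N6 make a three-membered ring, and C2, N6, C5 and C7 make a four-membered ring; the two rings share the C2-N6 bond. The product `C[c:5]1[cH:7][c:2](C(C)C)o[n:6]1` is a single five-membered ring holding the oxygen, N6, C5, C7 and C2.

So the drawn change is short to state. C2-N6 breaks, and that opens both small rings into the five-membered one. The oxygen keeps both of its bonds, to C2 and to N6. The isopropyl and methyl groups stay where they are.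

The geometries were found at B3LYP-D3(BJ)/def2-SVP in the gas phase; the other levels are single points on those structures. Questions to carry along: how high is the climb to the saddle point where the shared bond opens? How far does that number differ from level to level? How is the energy of the five-membered ring placed against the bicycle?

Convention for everything below: unless something else is named, an energy here is an electronic energy at B3LYP-D3(BJ)/def2-SVP in the gas phase, and a barrier is counted from the minimum at the reactant end of the path.

At the geometry's own level the opening has a barrier of 23.4 kcal/mol in electronic energy above the minimum at the reactant end of the path at B3LYP-D3(BJ)/def2-SVP in the gas phase. The product end of the path comes with a -72.1 kcal/mol reaction energy in electronic energy between the minima at the two ends of the path at B3LYP-D3(BJ)/def2-SVP in the gas phase.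

Next, same basis set, with the D3 term left off. The single points yield a barrier of 23.8 kcal/mol in electronic energy above the minimum at the reactant end of the path at B3LYP/def2-SVP//B3LYP-D3(BJ)/def2-SVP in the gas phase. For the shift, set against B3LYP-D3(BJ)/def2-SVP, B3LYP/def2-SVP//B3LYP-D3(BJ)/def2-SVP moves the barrier, counted from the minimum at the reactant end of the path, by 0.4 kcal/mol, which counts as about the same, both in electronic energy in the gas phase. The reaction energy here is a -72.1 kcal/mol reaction energy in electronic energy between the minima at the two ends of the path at B3LYP/def2-SVP//B3LYP-D3(BJ)/def2-SVP in the gas phase.

Then the third level. Its single points come with a barrier of 26.1 kcal/mol in electronic energy above the minimum at the reactant end of the path at M06-2X/def2-TZVP//B3LYP-D3(BJ)/def2-SVP in the gas phase, and with a -67.6 kcal/mol reaction energy in electronic energy between the minima at the two ends of the path at M06-2X/def2-TZVP//B3LYP-D3(BJ)/def2-SVP in the gas phase. As for the barrier's shift, set against B3LYP-D3(BJ)/def2-SVP, M06-2X/def2-TZVP//B3LYP-D3(BJ)/def2-SVP raises the barrier, counted from the minimum at the reactant end of the path, by 2.7 kcal/mol, both in electronic energy in the gas phase.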